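Look at the bonds that have to be made and broken in `Br[C:8]1=[CH:4][C@H:9]([SiH3:6])[CH:1]=[CH:3]1>>Br[C:8]1=[CH:3][C@@H:1]([SiH3:6])[CH:9]=[CH:4]1`. Si6-C1 has to form and Si6-C9 has to break. The silyl group leaves C9 and ends up on C1, and you can check in the drawing that C9 and C1 are neighbours in the ring. What else has to change around that ring? C9-C4 rises to a double bond and C3-C8 rises to a double bond, while C1-C3 drops to a single bond and C8-C4 drops to a single bond. The bromine stays on C8. Both sides show a five-membered ring, and `[SiH3][C@@H]1C=CC(Br)=C1` and `[SiH3][C@H]1C=CC(Br)=C1` differ only in the mark of handedness at the carbon that holds silicon.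

As drawn, from left to right, this step is a [1,5]-sigmatropic shift of a silyl group around a cyclopentadiene ring.

What do you want to know now? How high is the barrier for this shift, how far does that number differ from level to level, and what does the reaction energy come to at each level? You need a convention before any energy. The level is B3LYP-D3(BJ)/def2-SVP in the gas phase and the energies are given in electronic energy, unless something else is named; a barrier is counted from the reactant at its lowest located minimum. The saddle point and the minima on both sides were optimised at B3LYP-D3(BJ)/def2-SVP, and each other level below is a single-point calculation on those geometries.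

Where do you start? With the geometry's own level, where the calculation gives a barrier of 14.4 kcal/mol in electronic energy above the reactant at its lowest located minimum at B3LYP-D3(BJ)/def2-SVP in the gas phase. And the two sides? Beside that barrier stands a 0.0 kcal/mol reaction energy in electronic energy between the separate, relaxed molecules of the two sides at B3LYP-D3(BJ)/def2-SVP in the gas phase.

Now keep the basis set and go from functional to functional. The next stop gives a barrier of 14.8 kcal/mol in electronic energy above the reactant at its lowest located minimum at B3LYP/def2-SVP//B3LYP-D3(BJ)/def2-SVP in the gas phase. Set against B3LYP-D3(BJ)/def2-SVP, B3LYP/def2-SVP//B3LYP-D3(BJ)/def2-SVP moves the barrier, counted from the reactant at its lowest located minimum, by 0.4 kcal/mol, which counts as about the same, both in electronic energy in the gas phase. Alongside it you have a 0.0 kcal/mol reaction energy in electronic energy between the separate, relaxed molecules of the two sides at B3LYP/def2-SVP//B3LYP-D3(BJ)/def2-SVP in the gas phase.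

One more functional stands on that basis set, and with it you have a barrier of 14.3 kcal/mol in electronic energy above the reactant at its lowest located minimum at ωB97X-D/def2-SVP//B3LYP-D3(BJ)/def2-SVP in the gas phase. Set against B3LYP-D3(BJ)/def2-SVP, ωB97X-D/def2-SVP//B3LYP-D3(BJ)/def2-SVP moves the barrier, counted from the reactant at its lowest located minimum, by 0.1 kcal/mol, which counts as about the same, both in electronic energy in the gas phase. For the two sides there is a 0.0 kcal/mol reaction energy in electronic energy between the separate, relaxed molecules of the two sides at ωB97X-D/def2-SVP//B3LYP-D3(BJ)/def2-SVP in the gas phase.

What do you find once the basis set changes as well? Two levels remain. The first of them has a barrier of 11.9 kcal/mol in electronic energy above the reactant at its lowest located minimum at M06-2X/def2-TZVP//B3LYP-D3(BJ)/def2-SVP in the gas phase. Set against B3LYP-D3(BJ)/def2-SVP, M06-2X/def2-TZVP//B3LYP-D3(BJ)/def2-SVP lowers the barrier, counted from the reactant at its lowest located minimum, by 2.5 kcal/mol, both in electronic energy in the gas phase. Next to that barrier stands a 0.0 kcal/mol reaction energy in electronic energy between the separate, relaxed molecules of the two sides at M06-2X/def2-TZVP//B3LYP-D3(BJ)/def2-SVP in the gas phase.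

The last level brings a barrier of 11.5 kcal/mol in electronic energy above the reactant at its lowest located minimum at PBE0-D3(BJ)/def2-TZVP//B3LYP-D3(BJ)/def2-SVP in the gas phase. Set against B3LYP-D3(BJ)/def2-SVP, PBE0-D3(BJ)/def2-TZVP//B3LYP-D3(BJ)/def2-SVP lowers the barrier, counted from the reactant at its lowest located minimum, by 3.0 kcal/mol, both in electronic energy in the gas phase. For the two sides, finally, you have a 0.0 kcal/mol reaction energy in electronic energy between the separate, relaxed molecules of the two sides at PBE0-D3(BJ)/def2-TZVP//B3LYP-D3(BJ)/def2-SVP in the gas phase.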